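Note to self, start from what sits around the reacting atoms in the drawing: `COC(=O)[C@@H]1[C@@H](C(F)(F)F)[C@:7]2(C)[N:1]=[CH:6][C@H:2]1[N:5]=[N:9]2>>COC(=O)[C@@H]1[C@@H](C(F)(F)F)[C:7](C)=[N:1][CH:6]=[CH:2]1.[N:5]#[N:9]`. The step drawn here, read from left to right, is a retro-Diels-Alder loss of dinitrogen from the bicyclic adduct of an azine and an alkene. C7 is a bridgehead carbon carrying a methyl group, and its neighbours are N1, N9 and a ring carbon bearing a trifluoromethyl group. C2 is the other bridgehead and carries one hydrogen; its neighbours are C6, N5 and a ring carbon bearing the methyl ester group. Those two substituted ring carbons are bonded to each other and form one bridge. Another bridge is N1 and C6, joined by a double bond, with one hydrogen on C6. The third is N5 and N9, also joined by a double bond. Each of the three bridges has two atoms. Two bonds break: C7-N9 and N5-C2, the single bonds that tie the nitrogen pair to the bridgeheads. That pair leaves as dinitrogen, `[N:5]#[N:9]`, and N9-N5 rises to a triple bond. The remaining ring, `COC(=O)[C@H]1[CH:2]=[CH:6][N:1]=[C:7](C)[C@@H]1C(F)(F)F`, has six members, one of them nitrogen. In it C7-N1 rises to a double bond, with the methyl group still on C7. C6-N1 drops to a single bond, and C2-C6 rises to a double bond, with one hydrogen on each of its carbons. On geometries from B3LYP-D3(BJ)/def2-SVP throughout: electronic energies in the gas phase, with barriers from the reactant at its lowest located minimum. This step's barrier is 6.4 kcal/mol at B3LYP-D3(BJ)/def2-SVP and 9.8 kcal/mol at ωB97M-V/def2-TZVP: it moves by +3.4 kcal/mol. Among the 376 steps of its class computed alike the median move is +3.3 kcal/mol; between +2.8 kcal/mol and +3.8 kcal/mol lie eight of ten: this step lies inside that span. For a next step of this class computed alike, add the class's median to its barrier at B3LYP-D3(BJ)/def2-SVP and allow 0.5 kcal/mol either way for the barrier at ωB97M-V/def2-TZVP: it held in eight of ten or more of these steps. Left as it stands, this step's 6.4 kcal/mol at B3LYP-D3(BJ)/def2-SVP lies 3.4 kcal/mol from its barrier at ωB97M-V/def2-TZVP; once the median is added the distance is 0.1 kcal/mol (the sum: 9.7 kcal/mol): within the allowance. This step belongs to the 376 steps counted.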